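What could the forecaster see, and what not? The structures and the bonds that change lay before it; every number of the calculation stayed hidden. The step as drawn is `CCOc1cccc([C:8]#[N+:1][S-:3])c1.[CH:5]#[CH:7]>>CCOc1cccc(-[c:8]2[n:1][s:3][cH:7][cH:5]2)c1`. The step drawn here, read from left to right, is a 1,3-dipolar cycloaddition of a nitrile sulfide to an alkyne. Partner A is `CCOc1cccc([C:8]#[N+:1][S-:3])c1`, which bears N1, S3 and C8, and partner B is `[CH:5]#[CH:7]`, which bears C5 and C7.

What can be read off the drawing? C8 carries the benzene ring with its ethoxy group, and it is triple-bonded to N1. N1 bears a formal positive charge, and S3, attached to it, a formal negative one. C5 and C7 are joined by a triple bond. Two bonds form, C8-C5 and S3-C7. The product contains a five-membered ring of three carbons, one nitrogen and one sulfur.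

From that ring one would expect a strongly exothermic step, and the transition state should then sit early along the path. The forecaster reasoned that the large, soft sulfur should raise the highest occupied orbital of partner A. It expected a high empty orbital on partner B because that molecule lacks an activating group. It reasoned that the ethoxy group would do little to the reactivity. The forecaster concluded that the orbital gap would not be small. The forecaster inferred a figure for the barrier above the complex of the two partners. The forecaster reasoned that the tightly bound carbon end should form its bond at the shorter distance. It expected the diffuse sulfur end to bond over a longer one. The forecaster guessed a distance for each of the two forming bonds.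

Is there a true saddle point to measure, then? The optimised structure has a single imaginary frequency of 385i cm-1. The path runs in one stage.

How far apart are the reacting atoms at that point? Start from the carbon end, with C8-C5 at 2.27 Å at the transition state. The forecast of 2.22 Å for C8-C5 was 0.05 Å too short, which counts as a hit. And the sulfur end? The same structure holds S3-C7 at 2.77 Å. The forecast of 2.50 Å for S3-C7 was 0.27 Å too short. How much distance is still to be covered? The path finishes with C8-C5 at 1.44 Å at the product end of the path and S3-C7 at 1.72 Å.

A distance is one measure; how much bond exists at these separations? By bond order is meant the Wiberg bond order in the IAO basis, by charge the IAO charge, at B3LYP-D3(BJ)/def2-SVP. The saddle point shows C8-C5 with a bond order of 0.24 at the transition state and S3-C7 with a bond order of 0.22. Among the bonds already present, it shows C8-N1 with a bond order of 2.15 and C5-C7 with a bond order of 2.70. What does that amount to along the way? C8-C5 stands at 20% of its change in bond order, and S3-C7 stands at 18% of its change in bond order. The two forming bonds have made 19% of their change in bond order on average. The blind forecast that the transition state would be early holds: this is an early transition state. C8-C5 and S3-C7 are about equally far along at the transition state, with a synchronicity of 0.94 at the transition state.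

Next, the orbitals: which pairing has the narrower gap? Partner A has the HOMO of partner A at -5.7 eV at B3LYP-D3(BJ)/def2-SVP and the LUMO of partner A at -1.8 eV at B3LYP-D3(BJ)/def2-SVP. Partner B has the HOMO of partner B at -8.0 eV at B3LYP-D3(BJ)/def2-SVP and the LUMO of partner B at 1.0 eV at B3LYP-D3(BJ)/def2-SVP. The gap from the HOMO of partner B to the LUMO of partner A at B3LYP-D3(BJ)/def2-SVP, 6.1 eV, is smaller than the gap from the HOMO of partner A to the LUMO of partner B at B3LYP-D3(BJ)/def2-SVP, 6.6 eV. Has charge moved between the partners? Partner A has given up 0.04 e of charge at the transition state, and partner B has taken up 0.04 e of charge at the transition state.

What remains to be known is the cost in energy. What follows is electronic energy at ωB97X-D/def2-TZVP on geometries from B3LYP-D3(BJ)/def2-SVP in the gas phase wherever nothing else is named, with each barrier counted from the complex of the two partners. How is the effort of reshaping shared between the partners? The electronic distortion energy of partner B at B3LYP-D3(BJ)/def2-SVP in the gas phase, 5.4 kcal/mol, is smaller than that of partner A, 13.9 kcal/mol. What do the partners get back on meeting? The calculation gives an electronic interaction energy of -12.0 kcal/mol between the two distorted partners at the transition state at B3LYP-D3(BJ)/def2-SVP in the gas phase. The 13.9 kcal/mol of electronic energy to distort partner A, the 5.4 kcal/mol of electronic energy to distort partner B and the electronic interaction energy of -12.0 kcal/mol between them add up to the barrier of 7.3 kcal/mol in electronic energy above the separated molecules at B3LYP-D3(BJ)/def2-SVP in the gas phase.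

And the step as a whole? Its two ends are separated by a reaction energy in electronic energy between the minima at the two ends of the path at ωB97X-D/def2-TZVP//B3LYP-D3(BJ)/def2-SVP in the gas phase that comes to -82.6 kcal/mol.

One question is left, the height of the pass itself. The step has a barrier in electronic energy above the complex of the two partners at ωB97X-D/def2-TZVP//B3LYP-D3(BJ)/def2-SVP in the gas phase that comes to 16.1 kcal/mol. The blind forecast of 16.0 kcal/mol for the barrier in electronic energy above the complex of the two partners at ωB97X-D/def2-TZVP//B3LYP-D3(BJ)/def2-SVP in the gas phase was 0.1 kcal/mol too low, which counts as a hit.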